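`COC(=O)[N-:2]/[N+:5](C)=[N:8]/C.C[C:1]#[C:3]Br>>COC(=O)[N:2]1[N:5](C)[N:8](C)[C:1](C)=[C:3]1Br`

`CC(=O)[N-:2]/[N+:5](C)=[N:8]/C.C[C:1]#[C:3]Br>>CC(=O)[N:2]1[N:5](C)[N:8](C)[C:1](C)=[C:3]1Br`

Taken from left to right as drawn, the one reaction is a 1,3-dipolar cycloaddition of an azimine to an alkyne and so is the other.

Same in both, first: the alkyne on the left-hand side carries methyl on C1 and bromine on C3, and the azimine has its three-nitrogen chain N2, N5, N8, with methyl on N5 and on N8. Left-hand side of each reaction, then, for the methoxycarbonyl member and the acetyl member alike: two separate molecules, the azimine with a formal negative charge on N2 and a formal positive charge on N5. Right-hand side of each: one molecule with no formal charges, a five-membered ring of N2, N5, N8, C1 and C3. Two bonds form, N8-C1 and N2-C3, and these are the new ones on the right-hand side. No bond is gone outright. N8-N5 drops to a single bond, and C1-C3 is triple on the left-hand side and double on the right-hand side. The changed group sits on N2, on both sides: methoxycarbonyl in the one member, acetyl in the other. So it stands directly on an atom whose bonds change. Its carbonyl carbon is bonded to N2, and the actual swap, methoxy for methyl on that carbon, lies one atom beyond N2.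

The same structures, those optimised in the gas phase, are used in both media; two reaction energies within 1.0 kcal/mol of each other are too close to call; otherwise the more negative one is named as the lower; neither the kind of energy nor the level changes: each number is an electronic reaction energy at B3LYP-D3(BJ)/def2-SVP; a reaction energy is, for both members, the difference between the separate, relaxed molecules of the two sides, left-hand side subtracted from right-hand side.

In the gas phase the methoxycarbonyl member shows a reaction energy of -64.7 kcal/mol, the acetyl member one of -66.9 kcal/mol, so that the acetyl member lies 2.2 kcal/mol lower.

The methoxycarbonyl member has a reaction energy of -57.5 kcal/mol in a conductor-like polarizable continuum model of acetonitrile, the acetyl member one of -61.1 kcal/mol, so that the acetyl member lies 3.6 kcal/mol lower.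

The difference, the acetyl member's reaction energy less the methoxycarbonyl member's, is what a formal exchange would cost or give: the acetyl member's reaction forwards together with the methoxycarbonyl member's backwards.

On going from the gas phase to the conductor-like model of acetonitrile the reaction energy of the methoxycarbonyl member shifts by +7.2 kcal/mol, the one of the acetyl member by +5.8 kcal/mol; that takes the difference from -2.2 kcal/mol to -3.6 kcal/mol: a change of 1.4 kcal/mol.

In this class, where 570 pairs of 377 reactions are counted, 1.4 kcal/mol is the median size of a difference's change, 6.7 kcal/mol that of a reaction energy's shift; in eight pairs out of ten the change is 3.1 kcal/mol or less; a lower member is named in the gas phase in 447 pairs; in the conductor-like model of acetonitrile that member stays lower in 399, gives way in 4, and the call is too close in 44; that count includes this pair.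

For one more pair from the class, the difference in the conductor-like model of acetonitrile can be put equal to the one in the gas phase, a rule that is off by 3.1 kcal/mol or less eight times out of ten; the ranking is kept in 399 of 447 ranked pairs; for a single reaction energy the median shift is 6.7 kcal/mol, two times the difference's 1.4 kcal/mol or more; whether the continuum model is right in itself, these counts do not say.

This pair: a change of 1.4 kcal/mol in the difference, within the 3.1 kcal/mol that covers eight pairs in ten; in the gas phase as in the conductor-like model of acetonitrile, the lower reaction energy belongs to the acetyl member.

How often such an estimate holds was counted on some computed cases of the class; for further cases it may hold less often.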